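Look at this reaction the way the forecaster did, with the structures and nothing else: `FC(F)[CH2:9][OH:1].C/[N:8]=[CH:3]/c1cc(F)cc(F)c1>>FC(F)[CH:9]=[O:1].C[NH:8][CH2:3]c1cc(F)cc(F)c1`. The forecaster reasoned that H1 would travel from O1 to N8 as a proton, while H9 would travel from C9 to C3 as a hydride.

As drawn, from left to right, this step is an uncatalysed transfer of two hydrogens from an alcohol to an imine.

Partner A is `[OH:1][CH2:9]C(F)F`, which bears O1, H1, H9 and C9, and partner B is `C/[N:8]=[CH:3]/c1cc(F)cc(F)c1`, which bears C3 and N8.

Now read the drawing atom by atom, as you should with any structure. In partner A, O1 carries H1, C9 carries H9, and C9 also bears the difluoromethyl group. In partner B, C3 and N8 share a double bond, N8 bears a methyl group and C3 bears a difluorophenyl ring. Two bonds form, H9-C3 and H1-N8, and two break, H9-C9 and O1-H1. Meanwhile C9-O1 rises to a double bond and C3-N8 drops to a single bond.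

What links the two moves? The forecaster pictured O1, H1, N8, C3, H9 and C9 in one cyclic arrangement, and it expected both transfers to be under way at a single saddle point.

How high should the barrier be, judging from the structures alone? The forecaster reasoned that the difluoromethyl group next to C9 would make H9 less willing to leave. It thought the two ring fluorines would make C3 more electrophilic and so help the hydride arrive. The forecaster expected the double shift to stay costly with no metal or acid to polarise either partner.

And the lengths? The forecaster expected the proton to sit roughly midway between O1 and N8 and to lean toward N8. The hydride transfer between two carbons was thought to be symmetric in character, and the forecaster judged that H9-C9 should be stretched at the saddle point. The forecaster concluded that both transfers near their midpoints should make the transition state central.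

Now you can turn to the calculation, beginning with the energies. Unless the sentence names something else, read every energy as enthalpy at M06-2X/def2-TZVP on geometries from B3LYP-D3(BJ)/def2-SVP in the gas phase and every barrier as measured from the complex of the two partners.

Take the frontier orbitals of the two partners. The gap from the HOMO of partner B to the LUMO of partner A at B3LYP-D3(BJ)/def2-SVP, 8.4 eV, is larger than the gap from the HOMO of partner A to the LUMO of partner B at B3LYP-D3(BJ)/def2-SVP, 6.2 eV.

What does it take to bring the partners into their saddle-point shapes? The electronic distortion energy of partner B at B3LYP-D3(BJ)/def2-SVP in the gas phase, 10.9 kcal/mol, is smaller than that of partner A, 91.3 kcal/mol.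

Once distorted, they meet with an electronic interaction energy of -83.3 kcal/mol between the two distorted partners at the transition state at B3LYP-D3(BJ)/def2-SVP in the gas phase.

Next comes a barrier of 19.0 kcal/mol in electronic energy above the separated molecules at B3LYP-D3(BJ)/def2-SVP in the gas phase.

And the climb from the complex? The calculation gives a barrier of 36.5 kcal/mol in enthalpy above the complex of the two partners at M06-2X/def2-TZVP//B3LYP-D3(BJ)/def2-SVP in the gas phase.

The blind forecast of 37.0 kcal/mol for the barrier in enthalpy above the complex of the two partners at M06-2X/def2-TZVP//B3LYP-D3(BJ)/def2-SVP in the gas phase turned out 0.5 kcal/mol too high, which counts as a hit.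

How does the step close? Its balance is a 10.6 kcal/mol reaction energy in enthalpy between the minima at the two ends of the path at M06-2X/def2-TZVP//B3LYP-D3(BJ)/def2-SVP in the gas phase.

Now for the geometry, so follow H1 through the saddle point. It sets out with O1-H1 measuring 0.99 Å at the reactant end of the path, and the optimised structure has O1-H1 measuring 1.56 Å at the transition state. On the receiving side, you compare H1-N8 measuring 1.02 Å at the product end of the path with H1-N8 measuring 1.07 Å at the transition state.

The forecast of 1.25 Å for H1-N8 turned out 0.18 Å too long.

Now follow H9. The calculation has H9-C9 measuring 1.11 Å at the reactant end of the path and then H9-C9 measuring 1.29 Å at the transition state.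

The forecast of 1.38 Å for H9-C9 turned out 0.09 Å too long, which counts as a hit.

Where H9 is heading, the saddle point shows H9-C3 measuring 1.51 Å, on the way to H9-C3 measuring 1.11 Å at the product end of the path.

How far has each bond come? To put a figure on that, you need bond orders. The bond orders are of Wiberg's kind, in the IAO basis and the charges are IAO charges, at B3LYP-D3(BJ)/def2-SVP.

Compare the two forming bonds: the bond order of H1-N8 at the transition state, 0.72, is larger than that of H9-C3, 0.34. For the two breaking bonds, the bond order of O1-H1 at the transition state, 0.17, is smaller than that of H9-C9, 0.55.

Around H1, H1-N8 has made 77% of its change in bond order at the transition state and O1-H1 has made 78% of its change in bond order. Around H9, H9-C3 has made 36% of its change in bond order and H9-C9 has made 41% of its change in bond order.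

On average the four forming and breaking bonds stand at 58% of their change in bond order, with a synchronicity of 0.77 at the transition state.

The blind forecast that the transition state would be central holds: the saddle point is central.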